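The reactant `N#C[C:5]([CH2:4][O:9][CH:6]=[CH2:3])=[CH2:1]` is an allyl vinyl ether. A cyano group sits on C5, the middle carbon of the allyl part, which is flanked by the methylene end C1 and by the methylene C4. C4 is bonded to O9, and O9 carries the vinyl group made of C6 and the methylene end C3. The product `N#C[C:5](=[CH2:4])[CH2:1][CH2:3][CH:6]=[O:9]` is an aldehyde that keeps the cyano group on C5. As drawn, six bonds take part. C3-C1 forms and O9-C4 breaks. C6-O9 rises to a double bond, as does C4-C5. C3-C6 drops to a single bond, and so does C5-C1. The six reacting atoms make up a ring at the transition state, and the arrangement treated in this case is the boat.

What would one expect from these structures alone? The forecaster reasoned that a shift over a cyclic array of six atoms would pass through a single transition state, so that no intermediate should appear. It thought that the two sigma bond changes would be coupled yet need not be equally advanced. The forecaster argued that the cyano group on C5 should stabilize charge or radical character in a partly detached allyl fragment (probably a mistake, since such character sits mainly on the end carbons of the fragment, not on the middle carbon), so it expected the carbon-oxygen cleavage to run ahead of the carbon-carbon bond formation. The geometry of the transition state was expected to lie midway between the two ends. For the barrier, the forecaster assumed that the boat would cost more than the chair, and it thought that the cyano group should take back a part of that penalty.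

Two conventions are needed for what comes next: by bond order is meant the Wiberg bond order in the IAO basis, and energies are given in electronic energy at B3LYP-D3(BJ)/def2-SVP in the gas phase, unless something else is named, and a barrier is counted from the minimum at the reactant end of the path.

The path is taken from the reactant end. On the way up, the quantities to look at are the distance across the open side of the ring and the state of the ether bond: at 24% of the stretch of the path in which the bonds change the electronic energy at B3LYP-D3(BJ)/def2-SVP in the gas phase is 22.5 kcal/mol above the minimum at the reactant end of the path, with C3-C1 at 2.43 Å (bond order 0.15), O9-C4 at 1.58 Å (0.79). The next question is where the top lies and how high it is. The calculation places it as follows: the transition state comes at 46% of the stretch of the path in which the bonds change. The calculation gives a barrier of 29.6 kcal/mol in electronic energy above the minimum at the reactant end of the path at B3LYP-D3(BJ)/def2-SVP in the gas phase, and beside it a barrier of 34.8 kcal/mol in electronic energy above the minimum at the reactant end of the path at M06-2X/def2-TZVP//B3LYP-D3(BJ)/def2-SVP in the gas phase. On the height, the blind forecast of 32.0 kcal/mol for the barrier in electronic energy above the minimum at the reactant end of the path at B3LYP-D3(BJ)/def2-SVP in the gas phase came out 2.4 kcal/mol too high. On the location, the blind forecast that the transition state would be central holds: judged by how far the bond changes have come, the transition state is central.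

Beyond the top the same two contacts remain the ones to inspect, now on the product side: at 74% of the stretch of the path in which the bonds change the electronic energy at B3LYP-D3(BJ)/def2-SVP in the gas phase is 16.2 kcal/mol above the minimum at the reactant end of the path, with C3-C1 at 1.90 Å (bond order 0.79), O9-C4 at 2.11 Å (0.15). On the profile as a whole, the blind forecast that the path would run in one stage holds: the path runs in one stage.

There remains the sequence of the two sigma bond changes. The calculation locates the midpoint of each: O9-C4 is half changed at 47% of the stretch of the path in which the bonds change, and C3-C1 is half changed at 52% of that stretch. On the sequence, the blind forecast that O9-C4 would change before C3-C1 along the path stays open: the calculation does not settle it.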